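Study notes on one step, written for myself: `CC(=O)N[c:7]1o[cH:5][cH:9][cH:3]1.FC[CH:8]=[O:2]>>CC(=O)N[C@:7]12O[C@H:5]([CH:9]=[CH:3]1)[O:2][C@@H:8]2CF`.

The forecaster's first thought on seeing these structures was that the five-membered ring would act as the diene, with C7 and C5 as its two ends, and that the aldehyde carbon-oxygen double bond would take the other role. The step drawn here, read from left to right, is a hetero-Diels-Alder reaction of a diene with a heterodienophile. Partner A is `CC(=O)N[c:7]1[cH:3][cH:9][cH:5]o1`, which bears C3, C5, C7 and C9, and partner B is `[O:2]=[CH:8]CF`, which bears O2 and C8.

Reading the drawing: C7 carries the acetamido nitrogen and sits next to the ring oxygen, which also joins C5. C8 carries the fluoromethyl group and O2 is the aldehyde oxygen. C7-C8 and C5-O2 form, C8-O2 drops to a single bond, C7-C3 and C9-C5 drop to single bonds, and C3-C9 rises to a double bond. The product has a new six-membered ring made of C7, C8, O2, C5, C9 and C3, with the old ring oxygen bridging C7 and C5.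

The forecaster reasoned that the acetamido group would raise the ring's highest occupied orbital. It also reasoned that the fluoromethyl group would make C8 more electrophilic. Disturbing the ring's pi system was expected to cost energy, and those two effects were expected to bring the barrier back down. For the lengths, the forecaster argued that C8 would be the electrophilic centre and that O2 would be a poor partner for an electron-rich ring end. That should have put the carbon-carbon bond further along. The forecaster judged that placing this bond on the nitrogen-bearing C7 would weaken the effect. Both bonds were expected to be clearly partial, with C7-C8 the longer one. The forecaster pictured a central transition state, roughly midway between reactant and product in geometry.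

Now the calculation. The transition state is endo, and the reacting atoms form a ring of six atoms there. This saddle point has a single imaginary frequency of 437i cm-1, and along the path the bonds change in one stage.

The carbon-carbon contact comes first in my notes. The optimised structure has a C7-C8 distance of 1.86 Å at the transition state. The forecast of 2.25 Å for C7-C8 came out 0.39 Å too long. On the oxygen side, the same structure has a C5-O2 distance of 2.05 Å. The forecast of 2.10 Å for C5-O2 came out 0.05 Å too long, which counts as a hit. For reference, the finished bonds stand at a C7-C8 distance of 1.58 Å at the product end of the path and a C5-O2 distance of 1.47 Å.

How far have the bonds come? The bond orders are of Wiberg's kind, in the IAO basis and the charges are IAO charges, at B3LYP-D3(BJ)/def2-SVP. The two forming bonds carry a C7-C8 bond order of 0.58 at the transition state and a C5-O2 bond order of 0.34. Around the ring, the saddle point has a C3-C9 bond order of 1.61, a C7-C3 bond order of 1.16 and a C9-C5 bond order of 1.24. The aldehyde bond stands at a C8-O2 bond order of 1.35. C7-C8 has made 64% of its change in bond order, and C5-O2 has made 38% of its change in bond order. On average the two forming bonds stand at 51% of their change in bond order, and the structure has a synchronicity of 0.75 at the transition state. The blind forecast that the transition state would be central holds: this is a central transition state.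

Next, the orbitals of the separate partners. Partner A has the HOMO of partner A at -5.7 eV at B3LYP-D3(BJ)/def2-SVP and the LUMO of partner A at -0.3 eV at B3LYP-D3(BJ)/def2-SVP. Partner B has the HOMO of partner B at -7.5 eV at B3LYP-D3(BJ)/def2-SVP and the LUMO of partner B at -1.3 eV at B3LYP-D3(BJ)/def2-SVP. Across the pair, the gap from the HOMO of partner A to the LUMO of partner B at B3LYP-D3(BJ)/def2-SVP, 4.3 eV, is smaller than the gap from the HOMO of partner B to the LUMO of partner A at B3LYP-D3(BJ)/def2-SVP, 7.2 eV. As for the charge, partner A has given up 0.33 e of charge at the transition state, and partner B has taken up 0.33 e of charge at the transition state.

Last come the energies. Unless something else is named, an energy here is an electronic energy at ωB97M-V/def2-TZVP on geometries from B3LYP-D3(BJ)/def2-SVP in the gas phase and a barrier is counted from the separated molecules. Both partners pay to reach their saddle-point shapes: the electronic distortion energy of partner A at B3LYP-D3(BJ)/def2-SVP in the gas phase, 30.6 kcal/mol, is larger than that of partner B, 19.2 kcal/mol. Against that stands an electronic interaction energy of -31.8 kcal/mol between the two distorted partners at the transition state at B3LYP-D3(BJ)/def2-SVP in the gas phase. The 30.6 kcal/mol of electronic energy to distort partner A, the 19.2 kcal/mol of electronic energy to distort partner B and the electronic interaction energy of -31.8 kcal/mol between them add up to the barrier of 18.0 kcal/mol in electronic energy above the separated molecules at B3LYP-D3(BJ)/def2-SVP in the gas phase. For the whole step, the calculation has a reaction energy that comes to -2.1 kcal/mol between the separate, relaxed molecules of the two sides, in electronic energy at ωB97M-V/def2-TZVP//B3LYP-D3(BJ)/def2-SVP in the gas phase. The top of the path is a barrier that comes to 19.6 kcal/mol above the separated molecules, in electronic energy at ωB97M-V/def2-TZVP//B3LYP-D3(BJ)/def2-SVP in the gas phase. The blind forecast of 23.0 kcal/mol for the barrier in electronic energy above the separated molecules at ωB97M-V/def2-TZVP//B3LYP-D3(BJ)/def2-SVP in the gas phase came out 3.4 kcal/mol too high.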